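`C[S@@:1](=[O:2])[CH2:6][CH:7](CC#N)CC#N`

H7-O2 has to form, and H7-C7 and C6-S1 have to break, in the step `C[S@@:1](=[O:2])[CH2:6][CH:7](CC#N)CC#N>>C[S:1][OH:2].N#CC[C:7](CC#N)=[CH2:6]`. The step drawn here, read from left to right, is a sulfoxide syn elimination.

Read from the left, the reactant has a sulfur atom, S1, that carries a methyl group and the oxygen O2 and is joined to the methylene carbon C6. C6 is bonded to C7, and C7 bears H7 and two arms, each a methylene group ending in a cyano group. On the right stand two molecules. In one, S1 keeps its methyl group and O2, S1-O2 drops to a single bond, and O2 now holds the former H7. In the other, C7 keeps both arms and C7-C6 rises to a double bond. So the hydrogen H7 has to pass from carbon to oxygen, and the sulfur has to part from C6. The methyl group and the two cyano groups are drawn alike on both sides.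

The drawings leave three matters open: the height of the climb, the place of the transition state on the path, and the relation in time between the bonds that change.

Progress along the path is read from distances and bond orders, and the bond orders are of Wiberg's kind, in the IAO basis. The energies come with a convention of their own: unless something else is named, barriers are counted from the minimum at the reactant end of the path and given in electronic energy, in the gas phase, at B3LYP-D3(BJ)/def2-SVP.

The atoms to watch on the climb are H7, O2, C7 and S1: once 25% of the stretch of the path in which the bonds change lies behind, the electronic energy at B3LYP-D3(BJ)/def2-SVP in the gas phase has come to 7.7 kcal/mol above the minimum at the reactant end of the path; H7-O2 measures 1.76 Å (bond order 0.09), H7-C7 measures 1.11 Å (0.82), C6-S1 measures 1.99 Å (0.78).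

Where does the transition state lie? The transition state lies at 53% of the stretch of the path in which the bonds change.

How high is the climb to that saddle point? It comes out as a barrier of 23.3 kcal/mol at B3LYP-D3(BJ)/def2-SVP in the gas phase, in electronic energy, above the minimum at the reactant end of the path. Beside it stands a barrier of 36.0 kcal/mol at ωB97M-V/def2-TZVP//B3LYP-D3(BJ)/def2-SVP in the gas phase, in electronic energy, above the minimum at the reactant end of the path.

How far have the bonds come at the saddle point, judged by bond order? The three forming and breaking bonds have made 51% of their change in bond order at the transition state, on average: by that measure (under 40% early, over 60% late) it is central; where it lies on the way, in per cent of the stretch, is another measure.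

Do H7-C7 and H7-O2 change one after the other, or as a pair? Along the path H7-C7 and H7-O2 change together. Along the path the bonds change in one stage.

Which of those two bonds has come further at the transition state? H7-C7 and H7-O2 are about equally far along at the transition state.

And where along the stretch does the carbon-sulfur bond C6-S1 reach the middle of its change? C6-S1 reaches half of its change at 54% of the stretch of the path in which the bonds change.

Then the bonds to read are H7-O2, H7-C7 and C6-S1 once again: once 98% of the stretch of the path in which the bonds change lies behind, the electronic energy at B3LYP-D3(BJ)/def2-SVP in the gas phase has come to 8.7 kcal/mol above the minimum at the reactant end of the path; H7-O2 measures 0.98 Å (bond order 0.82), H7-C7 measures 2.02 Å (0.05), C6-S1 measures 2.99 Å (0.06).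

At 98% of that stretch the path is not yet at its end: the energy there lies 4.3 kcal/mol above the minimum at the product end of the path. The calculation gives a reaction energy of 4.4 kcal/mol at B3LYP-D3(BJ)/def2-SVP in the gas phase, in electronic energy, between the minima at the two ends of the path. A basis as small as def2-SVP describes oxidised sulfur poorly. This step's reaction energy is better taken from ωB97M-V/def2-TZVP, which on the same geometries gives +13.8 kcal/mol.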